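The groups around the reacting carbons can be read straight off the drawing: `C([C:4](=[CH2:6])CCO)(=O)OC[C@@H]1[C@@H](O)[C@H](O)[C@@H](O)[C@H](Oc2ccc(O)cc2)O1.F[C:5](F)F>>[C@H]1([C@H]([C@@H]([C@H](O[C@H]1Oc1ccc(O)cc1)COC([C:4](CCO)[CH2:6][C:5](F)(F)F)=O)O)O)O`. C4 is the substituted alkene carbon, and it bears an ester carbonyl and a two-carbon chain ending in a hydroxyl group. C6 is the methylene end, with only hydrogens on it. C5 is the carbon of the trifluoromethyl radical and carries three fluorines. The ester oxygen links through a methylene group to a six-membered ring with one ring oxygen and three hydroxyl groups, and that ring also carries an oxygen-linked hydroxyphenyl group. C6-C5 forms, and C6-C4 becomes single. In the product, C4 is the carbon radical.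

In kind, the step is an addition of a carbon radical at the methylene end of an alkene that bears a carbonyl group.

The forecaster pictured this radical as highly reactive and electrophilic. The forecaster argued that the new bond would be strong and that the open methylene end would invite attack. The forecaster reasoned that the ester group would slightly oppose the polar match, but the forecaster judged that the strong release of energy would outweigh this. The forecaster reasoned that weak binding between the partners would add to the barrier. The forecaster expected an early transition state with a long forming bond.

How far apart are the two carbons at the transition state? The optimised transition state has C6-C5 at 2.50 Å at the saddle and C6-C4 at 1.34 Å in the transition state. The forecast of 2.35 Å for C6-C5 turned out 0.15 Å too short. The other two pictures of the step complete the set, with C6-C4 at 1.33 Å at the start of the path, C6-C4 at 1.50 Å at the product end and C6-C5 at 1.52 Å at the path's product end.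

How high is the climb? The zero is the complex of the two partners, in gas-phase electronic energy. The neural network potential OrbMol v2 gave the energies and coordinates. The calculation gives this step a 2.7 kcal/mol barrier. On the height of the climb, the blind guess of 3.5 kcal/mol for the barrier turned out 0.8 kcal/mol too high. For the whole step, the computed figure is a reaction energy of -41.0 kcal/mol from start to end of the path. The barrier counts from one conformer and arrangement of the partners, and a lower one may exist. The potential imitates ωB97M-V/def2-TZVPD.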